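I start at the reactant end of the path, with two separate molecules and every bond as drawn. The reaction I have to run is `CC[C:4](C(=O)OC)=[N+:8]=[N-:5].COC(=O)C[C:9]#[CH:6]>>CC[C@@:4]1(C(=O)OC)[N:8]=[N:5][CH:6]=[C:9]1CC(=O)OC`.

As drawn, from left to right, this step is a 1,3-dipolar cycloaddition of a diazo compound to an alkyne.

I read the left side. In the diazo compound `CC[C:4](C(=O)OC)=[N+:8]=[N-:5]`, C4 carries an ethyl group and a methyl ester group, and it is bonded to N8. N8 is the middle nitrogen, with the formal positive charge. N5 is the terminal nitrogen, with the formal negative charge. In the alkyne `COC(=O)C[C:9]#[CH:6]`, C6 is the terminal carbon and holds one hydrogen. C9 is its triple-bonded neighbour, and it carries a methylene group with a second methyl ester group.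

Now the right side, `CC[C@@:4]1(C(=O)OC)[N:8]=[N:5][CH:6]=[C:9]1CC(=O)OC`. I walk round the ring: C4, N8, N5, C6, C9, and back to C4. The ring of this product has five atoms. Two bonds form: C4-C9 and N5-C6. No bond breaks. C4-N8 drops to a single bond. C9-C6 is triple on the left and double on the right. The ethyl group and the ester group stay on C4. The hydrogen stays on C6. The formal charges are gone.

That is all the drawing tells me. I need numbers now, so I fix their terms. Energies are given in electronic energy at B3LYP-D3(BJ)/def2-SVP in the gas phase and a barrier is counted from the complex of the two partners, unless something else is named. The bond orders are of Wiberg's kind, in the IAO basis.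

Where does the transition state lie? The transition state lies at 35% of the stretch of the path in which the bonds change. I go to C4 and C9 there, and to N5 and C6. Once 35% of the stretch of the path in which the bonds change lies behind, the electronic energy at B3LYP-D3(BJ)/def2-SVP in the gas phase has come to 21.1 kcal/mol above the complex of the two partners; C4-C9 measures 2.30 Å (bond order 0.28), N5-C6 measures 2.17 Å (0.32). The shape at the transition state is s-trans: the non-reacting carbonyl group on C4 has its oxygen on the side of its bond to C4 away from the double bond C4-N8.

How high is the barrier? In the calculation I get a 21.1 kcal/mol barrier above the complex of the two partners, in electronic energy at B3LYP-D3(BJ)/def2-SVP in the gas phase. Beside it I set a 23.3 kcal/mol barrier above the complex of the two partners, in electronic energy at ωB97M-V/def2-TZVP//B3LYP-D3(BJ)/def2-SVP in the gas phase.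

Is this transition state early or late? Early or late is judged here by the bond orders: on average the two forming bonds have come 29% of their way at the transition state (early under 40%, late over 60%), which makes it early; the place on the way, in per cent of the stretch, is a second measure. Along the path the bonds change in one stage.

I turn again to C4-C9 and N5-C6, now with the ring drawn in my mind. Once 98% of the stretch of the path in which the bonds change lies behind, the electronic energy at B3LYP-D3(BJ)/def2-SVP in the gas phase has come to 31.5 kcal/mol below the complex of the two partners; C4-C9 measures 1.61 Å (bond order 0.93), N5-C6 measures 1.53 Å (1.02). From the point at 98% of that stretch the energy has 8.0 kcal/mol yet to fall to the minimum at the product end of the path. For the whole step, the calculation gives a reaction energy that comes to -39.5 kcal/mol between the minima at the two ends of the path, in electronic energy at B3LYP-D3(BJ)/def2-SVP in the gas phase.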